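On seeing `COC(=O)[N-:9][N+:1](C)=[CH2:8].C1CC1[C:6]#[CH:7]>>COC(=O)[N:9]1[N:1](C)[CH2:8][C:6](C2CC2)=[CH:7]1`, the forecaster thought of one event: a three-atom dipole adding across a triple bond. The step drawn here, read from left to right, is a 1,3-dipolar cycloaddition of an azomethine imine to an alkyne. Partner A is `[CH2:8]=[N+:1](C)[N-:9]C(=O)OC`, which bears N1, C8 and N9, and partner B is `[CH:7]#[C:6]C1CC1`, which bears C6 and C7.

I read the drawing before I do anything else. N9 carries the negative charge and the methoxycarbonyl group. N1 carries the positive charge and a methyl group. N1 is double-bonded to C8, a methylene end. C6 bears the cyclopropyl ring. C7 is the terminal alkyne carbon and holds a hydrogen. C8-C6 forms. N9-C7 forms. A five-membered ring closes, made of N9, N1, C8, C6 and C7. C8-N1 drops to a single bond. C6-C7 drops to a double bond. I fix that picture and move on.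

Now the forecaster's reasoning, one item at a time. The forecaster reasoned that the carbamate on N9 would slow the dipole. It judged the alkyne to be unactivated. It concluded that these two features should keep the addition from being very easy. Next come the lengths. The forecaster reasoned that the two ends of the dipole would differ in character. It expected the two alkyne carbons to differ too. That should leave the two forming bonds at different lengths at the saddle point, with N9-C7 the longer one. The forecaster expected both partial bonds to be long and the triple bond to be only slightly stretched. It concluded that the transition state should sit in the centre of the path.

I turn to the calculation and take one question at a time. The saddle point has a single imaginary frequency of 335i cm-1. Where does the carbon end stand? The optimised structure has C8-C6 at 2.31 Å at the transition state. The forecast of 2.22 Å for C8-C6 turned out 0.09 Å too short, which counts as a hit. And the nitrogen end? The same structure has N9-C7 at 2.23 Å. The forecast of 2.32 Å for N9-C7 turned out 0.09 Å too long, which counts as a hit. But the guess that N9-C7 would be the longer forming bond does not hold: it is the shorter one. For scale I need the finished ring. There the calculation has C8-C6 at 1.52 Å at the product end of the path and N9-C7 at 1.40 Å.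

Now I want a measure of progress. The bond orders are of Wiberg's kind, in the IAO basis and the charges are IAO charges, at B3LYP-D3(BJ)/def2-SVP. How far have the bonds come? In the saddle-point structure I find a C8-C6 bond order of 0.27 at the transition state and an N9-C7 bond order of 0.26. The drawn double and triple bonds carry a C8-N1 bond order of 1.44 and a C6-C7 bond order of 2.52. On average the two forming bonds stand at 26% of their change in bond order. The blind forecast that the transition state would be central does not hold: the transition state is early. At the transition state, C8-C6 and N9-C7 are about equally far along.

I turn to the orbitals. Across the two partners, the gap from the HOMO of partner B to the LUMO of partner A at B3LYP-D3(BJ)/def2-SVP, 5.2 eV, is smaller than the gap from the HOMO of partner A to the LUMO of partner B at B3LYP-D3(BJ)/def2-SVP, 6.9 eV.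

Now the energy. What follows is electronic energy at ωB97M-V/def2-TZVP on geometries from B3LYP-D3(BJ)/def2-SVP in the gas phase, with each barrier counted from the separated molecules, wherever nothing else is named. For the step as a whole, the calculation has a reaction energy of -66.3 kcal/mol in electronic energy between the separate, relaxed molecules of the two sides at ωB97M-V/def2-TZVP//B3LYP-D3(BJ)/def2-SVP in the gas phase. Then comes the cost of reaching the saddle point. Partner A needs 8.7 kcal/mol of electronic energy to distort partner A into its transition-state shape at B3LYP-D3(BJ)/def2-SVP in the gas phase. Partner B needs 7.7 kcal/mol of electronic energy to distort partner B into its transition-state shape at B3LYP-D3(BJ)/def2-SVP in the gas phase. Against those two costs stands an electronic interaction energy of -13.1 kcal/mol between the two distorted partners at the transition state at B3LYP-D3(BJ)/def2-SVP in the gas phase. The 8.7 kcal/mol of electronic energy to distort partner A, the 7.7 kcal/mol of electronic energy to distort partner B and the electronic interaction energy of -13.1 kcal/mol between them add up to the barrier of 3.3 kcal/mol in electronic energy above the separated molecules at B3LYP-D3(BJ)/def2-SVP in the gas phase. One number remains. The climb comes out as an 8.1 kcal/mol barrier in electronic energy above the separated molecules at ωB97M-V/def2-TZVP//B3LYP-D3(BJ)/def2-SVP in the gas phase. The blind forecast of 18.0 kcal/mol for the barrier in electronic energy above the separated molecules at ωB97M-V/def2-TZVP//B3LYP-D3(BJ)/def2-SVP in the gas phase turned out 9.9 kcal/mol too high.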